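A: `N[CH:5]=[CH2:6].C#[C:7][NH2:4]>>C#[C:7][CH2:6][CH:5](N)[NH2:4]` is the first reaction and `C[O:1][CH:11](N)[CH:3]=[O:2]>>C[O:1][CH:3]1[O:2][CH:11]1N` is the second reaction. Which has the higher barrier, the addition of an aminoalkyne across the double bond of an enamine or the methoxy shift that closes an amino aldehyde to an epoxide, and is the order the same in electronic energy and in free energy?

B: Start with the enamine and say which group sits on C5.

A: The enamine is `N[CH:5]=[CH2:6]`. C5 bears an amino group and is doubly bonded to C6, a methylene end. Its partner `C#[C:7][NH2:4]` is a terminal alkyne whose substituted carbon, C7, bears the amino group N4.

B: Name the bonds that change at C7.

A: C7 gives up its nitrogen and takes a carbon in exchange. N4-C7 breaks, C6-C7 forms, and C5-N4 forms. C5-C6 drops to a single bond. The triple bond of the alkyne is drawn the same on both sides of the arrow.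

B: The product, then, with two amino groups on C5.

A: Yes. In `C#[C:7][CH2:6][CH:5](N)[NH2:4]` C5 carries its own amino group and N4 side by side, a grouping absent from both starting molecules. C6 is now a methylene link between C5 and the alkyne carbon C7. Two molecules have become one open chain. The reacting atoms N4, C5, C6 and C7 form a ring of four atoms at the transition state.

B: Now the aldehyde and the groups on C11.

A: In the second reaction one molecule goes in, `C[O:1][CH:11](N)[CH:3]=[O:2]`. C11 bears three groups: the methoxy oxygen O1, an amino group, and the formyl carbon C3 with its double bond to O2.

B: Follow O1.

A: O1 leaves C11 for the neighbouring carbon. C11-O1 breaks and C3-O1 forms. The carbonyl oxygen takes the vacated place: C11-O2 forms, and C3-O2 drops to a single bond.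

B: O2 then bridges C3 and C11.

A: It does. The product `C[O:1][CH:3]1[O:2][CH:11]1N` is an epoxide, a ring of three atoms made of C3, O2 and C11, with the methoxy group on C3 and the amino group still on C11. The formyl group is gone. At the transition state the reacting atoms O1, C3, O2 and C11 form a ring of four atoms.

B: Set the migrating amino group beside the migrating methoxy group.

A: In each drawing a heteroatom group passes from one carbon to another, two bonds form, one bond breaks, one double bond becomes single, and four atoms make up the ring at the transition state. The differences are several. Nitrogen moves in the one, oxygen in the other. The one keeps a triple bond and ends as an open chain, the other ends as a three-membered ring. The double bond that opens joins two carbons in the one, a carbon and an oxygen in the other. As for the count of molecules and the hydrogens, the first reaction starts from two molecules, the second reaction from one; in neither is a hydrogen among the atoms whose bonds form or break.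

B: The amino groups keep their hydrogens throughout.

A: The level is ωB97M-V/def2-TZVP on geometries from B3LYP-D3(BJ)/def2-SVP in the gas phase throughout; the first reaction's barriers are counted from the separated molecules, the second's from the minimum at the reactant end of the path. A frequency calculation at B3LYP-D3(BJ)/def2-SVP gives the zero-point and thermal terms; the temperature is 298.15 K. The barrier of the first reaction, kind by kind, in kcal/mol: 39.6 (electronic energy), 42.3 (with zero-point energy), 40.7 (enthalpy), 54.1 (free energy, harmonic, 1 atm), 52.4 (free energy, low modes after Grimme, 1 M). For the second reaction, in kcal/mol: 42.2 in electronic energy, 41.1 with zero-point energy, 40.7 as an enthalpy, 41.6 as a free energy (harmonic, 1 atm), 41.5 as a free energy (low modes after Grimme, 1 M).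

B: Mind that the pair joining at C6 and C7 comes in as separate molecules.

A: Moving the standard state from 1 atm to 1 M lowers the free-energy barrier by 1.9 kcal/mol at 298.15 K (RT ln 24.46) where two molecules become one saddle point, as in the first reaction, and leaves it as it is where one species goes in, as in the second reaction. The low modes' treatment after Grimme moves the first reaction's barrier by +0.2 and the second's by -0.1 kcal/mol in the last step, apart from the standard state.

B: At the saddle point where C6-C7 forms, the two molecules are one structure.

A: Counting the molecules that go in, going from enthalpy to free energy (harmonic, 1 atm) moves the first reaction's barrier by +13.4 and the second reaction's by +0.9 kcal/mol: the first reaction's step is the higher by 12.5 kcal/mol. Enamine and aminoalkyne, free of each other at the start, are held in one structure while C6-C7 forms and C5-N4 forms. Of the first reaction's step of +13.4 kcal/mol from enthalpy to free energy (harmonic, 1 atm), translation gives +10.4, rotation +4.6, the vibrations -1.6 kcal/mol.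

B: The aldehyde with its methoxy group on C11 is one molecule at the start and still one structure at its saddle point.

A: The second reaction: translation 0.0, rotation 0.0, vibrations +0.9 kcal/mol: together the step of +0.9 kcal/mol from enthalpy to free energy (harmonic, 1 atm). With whole molecules in view, of the two steps from enthalpy to free energy, the motion of whole molecules (translation and rotation) gives +15.0 in the first reaction and 0.0 kcal/mol in the second reaction: in the first reaction the vibrations give back a part of what the lost motion costs.

B: Place the pair that joins at C6 among the other computed pairs.

A: Across the computed set, as in 100 of 100 pairs of this kind, the reaction from two molecules has the higher step from enthalpy to free energy. Where two molecules must meet, the saddle point has less freedom of motion than the separate molecules; the entropy lost, times the temperature, adds to the free-energy barrier.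

B: Turn now to the groups that migrate, the methoxy group and the amino group.

A: For the methoxy shift and the amino transfer, adding zero-point energy moves the second reaction's barrier by -1.1 and the first reaction's by +2.7 kcal/mol: the second reaction's step is the lower by 3.8 kcal/mol.

B: Back to the opening question on the double bond of the enamine and the formyl group.

A: Between the addition of two molecules and the ring closure of one, the second reaction's barrier is the higher by 2.6 kcal/mol in electronic energy and the lower by 10.9 kcal/mol in free energy (low modes after Grimme, 1 M): the two have changed places.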